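`CC(C)(c1ccoc1)[C:3]#[CH:6].C[BH:4]C>>CC(C)(c1ccoc1)/[CH:3]=[CH:6]/[B:4](C)C`

`CC(C)(F)[C:3]#[CH:6].C[BH:4]C>>CC(C)(F)/[CH:3]=[CH:6]/[B:4](C)C`

Taken from left to right as drawn, each of the two reactions is a hydroboration of an alkyne by a free monomeric borane, boron and hydrogen adding to one side over four centres.

Both reactions share one partner and one set of reacting atoms: a borane, in which B4 carries two methyl groups and the hydrogen H4, stands on the left-hand side beside an alkyne whose terminal carbon C6 is triply bonded to C3. In the 3-furyl member and in the fluoro member alike, the right-hand side is one molecule, with boron on C6 and the former H4 on C3. That right-hand side has two bonds absent from the left-hand side, C6-B4 and C3-H4, and the B4-H4 bond is gone. C6-C3 is drawn as a triple bond on the left-hand side and as a double bond on the right-hand side. C3 is attached to an unlabelled carbon that also bears two methyl groups, and this carbon holds the one group that differs between the reactions. In the 3-furyl member that group is a five-membered ring with one oxygen atom. In the fluoro member it is a single fluorine atom. On both sides of each reaction, the group stands on the carbon next to C3 and is bonded to none of the atoms whose bonds change.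

The reaction energies compared come from the single level B3LYP-D3(BJ)/def2-SVP, for the gas phase; reactants and products keep the structures optimised at B3LYP-D3(BJ)/def2-SVP, where their harmonic frequencies are computed as well; a difference of 1.0 kcal/mol or less is too close to call; above that, the lower reaction energy is the more negative or less positive one; both reaction energies are defined alike: the difference between the separate, relaxed molecules of the two sides, with the left-hand side subtracted; the conditions behind a free energy are an ideal gas at 1 atm for each molecule, and 298.15 K; both reactions join two molecules into one; the entropy lost with the free motion of two molecules enters only the free energy, with a plus sign.

For the reaction energy in electronic energy the calculation returns -54.9 kcal/mol for the 3-furyl member and -57.5 kcal/mol for the fluoro member; the fluoro member's reaction energy is the lower of the two, by 2.6 kcal/mol.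

In free energy the 3-furyl member shows a reaction energy of -39.2 kcal/mol, the fluoro member one of -42.3 kcal/mol; the difference comes to 3.1 kcal/mol, and the lower value belongs to the fluoro member.

The difference, the fluoro member's reaction energy less the 3-furyl member's, is itself a reaction energy: that of a formal exchange, the fluoro member's reaction run forwards and the 3-furyl member's run backwards.

As the kind of energy changes, the 3-furyl member's reaction energy shifts by +15.7 kcal/mol, the fluoro member's by +15.2 kcal/mol: the difference goes from -2.6 kcal/mol to -3.1 kcal/mol, a change of 0.5 kcal/mol.

In this class, where 90 pairs of 68 reactions are counted, a reaction energy shifts by 15.7 kcal/mol in the median, a difference by 0.4 kcal/mol (sizes only); eight in ten differences change by 0.8 kcal/mol at most; a lower member can be named in electronic energy in 57 pairs: in free energy the same member is lower in 54, the other in none, and the call is too close in 3; this pair was itself counted for the class.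

If a further pair from the class is to be judged, estimate the difference in free energy by the one in electronic energy; eight times out of ten the two lie within 0.8 kcal/mol; in 54 of the 57 ranked pairs the lower member stays the same; single reaction energies are shifted at least twice as much, 15.7 kcal/mol against 0.4 kcal/mol in the median; the counts compare one setting with the other and give no verdict on the harmonic treatment.

For this pair the rule is off by 0.5 kcal/mol, a miss within the 0.8 kcal/mol that covers eight pairs in ten; the fluoro member stays the lower member, in electronic energy and in free energy.

How often such an estimate holds was counted on some computed cases of the class; for further cases it may hold less often.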